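Two bonds have to form when `Br[C:3]#[N+:5][O-:7]` meets `CO[C:8](C)=[CH2:4]`: the end atoms C3 and O7 of the chain C3, N5, O7 each have to bond to one of the two carbons of the double bond, C4 or C8. The drawing fixes the substituents. Bromine stands on C3, O7 carries the formal negative charge and N5 the formal positive charge, C8 bears the methoxy group and the methyl group, and C4 is a methylene end.

Two pairings are open. In `Br[C:3]#[N+:5][O-:7].CO[C:8](C)=[CH2:4]>>CO[C@:8]1(C)[O:7][N:5]=[C:3](Br)[CH2:4]1`, C3-C4 forms and O7-C8 forms, and the ring of `CO[C@@]1(C)CC(Br)=NO1` closes; this is the substituted carbon at oxygen path. In `Br[C:3]#[N+:5][O-:7].CO[C:8](C)=[CH2:4]>>CO[C@@:8]1(C)[C:3](Br)=[N:5][O:7][CH2:4]1`, C3-C8 forms and O7-C4 forms, and the ring of `CO[C@:8]1(C)[CH2:4][O:7][N:5]=[C:3]1Br` closes; this is the substituted carbon at carbon path. Each product holds a five-membered ring built from C3, N5, O7, C4 and C8. In each drawing, C3-N5 drops to a double bond and C4-C8 drops to a single bond. The paths differ in the neighbours of C8: it ends up bonded to O7 on one path and to C3 on the other.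

Three questions stay open. How far have the new bonds come at each transition state? How high is each barrier? And what charges do the reacting atoms carry on each path?

The charges are IAO charges and the bond orders are of Wiberg's kind, in the IAO basis, at B3LYP-D3(BJ)/def2-SVP. On each path the reacting atoms form a ring of five atoms at the transition state, and the transition state is early in both paths. One optimised structure has lengths of 2.26 Å for C3-C4 and 2.78 Å for O7-C8 at the transition state of the substituted carbon at oxygen path. Its rival comes with lengths of 2.25 Å for C3-C8 and 2.30 Å for O7-C4 at the transition state of the substituted carbon at carbon path.

Now the energies. What follows is electronic energy at ωB97M-V/def2-TZVP on geometries from B3LYP-D3(BJ)/def2-SVP in the gas phase, with each barrier counted from the separated molecules, wherever nothing else is named. For the two barriers, going from the substituted carbon at oxygen path to the substituted carbon at carbon path raises the barrier in electronic energy above the separated molecules at ωB97M-V/def2-TZVP//B3LYP-D3(BJ)/def2-SVP in the gas phase by 4.2 kcal/mol, from 11.9 kcal/mol to 16.1 kcal/mol. The substituted carbon at oxygen path is favoured over the substituted carbon at carbon path, of the paths computed. Beside this pair stands a second one, and the barrier in electronic energy above the separated molecules at B3LYP-D3(BJ)/def2-SVP in the gas phase on the substituted carbon at carbon path, 10.5 kcal/mol, is higher than that on the substituted carbon at oxygen path, 5.8 kcal/mol. What do the two ring connections mean for the products? In the calculation, the reaction energy in electronic energy between the separate, relaxed molecules of the two sides at ωB97M-V/def2-TZVP//B3LYP-D3(BJ)/def2-SVP in the gas phase on the substituted carbon at carbon path, -51.6 kcal/mol, is higher than that on the substituted carbon at oxygen path, -60.9 kcal/mol.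

The charges come next, starting with the two carbons of the former double bond. One transition state shows C4 with a charge of -0.35 e at the transition state of the substituted carbon at oxygen path and C8 with a charge of 0.24 e. The other shows C4 with a charge of -0.32 e at the transition state of the substituted carbon at carbon path and C8 with a charge of 0.22 e. The two paths can then be set side by side at the chain carbon, where the charge on C3 at the transition state of the substituted carbon at oxygen path, -0.12 e, is more positive than that at the transition state of the substituted carbon at carbon path, -0.15 e. The remaining atom is O7, the end of the chain that carries the formal negative charge in the drawing of the reactant. The charge on O7 at the transition state of the substituted carbon at carbon path, -0.30 e, is more positive than that at the transition state of the substituted carbon at oxygen path, -0.38 e. Does the charge on O7 at the transition state go along with the barrier here?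

In this pair the lower barrier in electronic energy above the separated molecules at ωB97M-V/def2-TZVP//B3LYP-D3(BJ)/def2-SVP in the gas phase goes with the more negative charge on O7 at the transition state.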